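Start with what the forecaster could see, and what it could not: it had the structures, the bonds that change, the level and the medium, and no number from the calculation. You are in the same seat now. Here is the reaction as drawn: `c1(F)cc(F)c(c(c1)F)-c1c(Cl)n[c:3]([Cl:2])n1-c1ccc(Cl)cc1.[n-:4]1cccc1>>Fc1cc(c(-c2c(Cl)n[c:3](-[n:4]3cccc3)n2-c2ccc(cc2)Cl)c(F)c1)F.[Cl-:2]`.

Read the substrate with me. It has a five-membered ring with two nitrogens. C3 lies between those nitrogens and carries Cl2. One nitrogen bears a chlorophenyl group. The neighbouring carbon bears a trifluorophenyl group, and the next carbon bears a further chlorine. The pyrrolide is a five-membered ring as well. Its formal negative charge stands on N4. What must change? C3-N4 forms and C3-Cl2 breaks, and the chlorine leaves as chloride. What happens here is an attack of an anion on an aromatic carbon that carries a halogen.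

How hard should that be? The forecaster reasoned that C3 should be a reasonable electrophile because two ring nitrogens would flank it. It reasoned that the other ring substituents would help to carry the incoming charge. It thought that pyrrolide would be a weak nucleophile because its charge would be shared around its ring. It assumed that the two partners would be well bound to each other, and that this binding should add to the barrier. And the bonds? The forecaster reasoned that the ring could not hold the extra charge of an addition intermediate. It expected C3-Cl2 to be clearly stretched at the saddle point because chloride would have to begin departing as the nucleophile arrives. It expected C3-N4 to be fairly advanced there and clearly longer than a finished bond.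

Now you can open the calculation. The neural network potential OrbMol v2 produced both geometries and energies. The measure is gas-phase electronic energy, from the complex of the two partners, unless said otherwise.

How high is the climb? The step comes with an 11.1 kcal/mol barrier. The blind forecast of 18.0 kcal/mol for the barrier came out 6.9 kcal/mol too high. Across the whole step you have a -39.7 kcal/mol reaction energy, between the path's two minima, with the products together as one complex. One initial conformer stands behind the barrier.

Now look at the transition state itself, and note that GFN2-xTB supplied the Wiberg bond orders and the charges. Which way has charge gone? The pyrrolide has given up charge at the transition state, and the substrate has taken up charge at the saddle point. The two changing bonds carry C3-N4 with a bond order of 0.37 in the transition state and C3-Cl2 with a bond order of 0.93.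

What about the distances? For the leaving chlorine the computation finds C3-Cl2 at 1.70 Å in the path's first minimum and C3-Cl2 measuring 1.76 Å in the transition state. The guess of 2.10 Å for C3-Cl2 ended up 0.34 Å too long. For the arriving nitrogen you find a C3-N4 separation of 1.40 Å at the product end and C3-N4 measuring 2.02 Å at the transition state. The forecast of 1.85 Å for C3-N4 ended up 0.17 Å too short. The potential stands in for ωB97M-V with def2-TZVPD. To match DFT on similar steps, the energy of the saddle point was lowered by three tenths of a kcal/mol.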